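The bonds to make and break can be read off `CN(C)C(=O)[CH:4]=[N+:6]=[N-:8].[CH2:7]=[S:1]>>CN(C)C(=O)[C@H:4]1[N:6]=[N:8][CH2:7][S:1]1`: C4-S1 and N8-C7 are new on the product side, and no bond is lost outright. The step drawn here, read from left to right, is a 1,3-dipolar cycloaddition of a diazo compound to a thiocarbonyl group. On the left stand two molecules. One is the diazo compound `CN(C)C(=O)[CH:4]=[N+:6]=[N-:8]`: C4 carries one hydrogen and the carbonyl carbon of a dimethylamide group, and it is double-bonded to N6, which is double-bonded in turn to the end nitrogen N8. As drawn, N6 has the formal positive charge and N8 the formal negative one. The other is `[CH2:7]=[S:1]`, a methylene carbon, C7, double-bonded to sulfur, S1. On the right stands one molecule, `CN(C)C(=O)[C@H:4]1[N:6]=[N:8][CH2:7][S:1]1`, a five-membered ring of C4, N6, N8, C7 and S1 with no formal charges. C4-N6 drops to a single bond, and S1-C7 drops to a single bond. The one double bond in the ring joins N6 to N8. In the product, C4 bears a hydrogen, the dimethylamide group, N6 and S1, four different groups, and the drawing gives it one fixed configuration. C7 is a methylene carbon between N8 and S1. The comparison is of electronic energies in the gas phase; by reaction energy is meant the difference between the separate, relaxed molecules of the two sides; both levels are run on one set of geometries, from B3LYP-D3(BJ)/def2-SVP. The reaction energy of this step is -22.0 kcal/mol at B3LYP/def2-SVP, -29.3 kcal/mol at B3LYP-D3(BJ)/def2-SVP; the shift is -7.3 kcal/mol. Over 71 counted steps of this class, the same change of level shifts the reaction energy by -8.1 kcal/mol in the median, by -9.5 kcal/mol to -6.2 kcal/mol in eight of ten; among those counted, this step lies inside that span. Given a further step of the class, the class's rule gives its reaction energy at B3LYP-D3(BJ)/def2-SVP as the one at B3LYP/def2-SVP less 8.1 kcal/mol, usually to within 1.9 kcal/mol, as far as that span reaches from the median; it is the shift's spread that the margin measures: how near either level comes to the true value is another matter. On this step: -22.0 kcal/mol less 8.1 kcal/mol gives -30.1 kcal/mol, where B3LYP-D3(BJ)/def2-SVP gives -29.3 kcal/mol, 0.8 kcal/mol away, inside the margin.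

How often such an estimate holds was counted on some computed cases of the class; for further cases it may hold less often.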